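Start with the drawing, `[BH3-:5][NH3+:6].Clc1ccc(C[CH:3]=[O:4])cc1>>[BH2:5][NH2:6].Clc1ccc(C[CH2:3][OH:4])cc1`, and ask what sits on the reacting atoms. As drawn, from left to right, this step is a transfer of two hydrogens from an amine borane to a carbonyl group.

On the left you have two molecules. One is ammonia borane: B5 and N6 are bonded to each other, B5 carries three hydrogens, H5 among them, and N6 carries three, H6 among them. As drawn, B5 has a formal negative charge and N6 a formal positive one. The other is an aldehyde. What sits at its carbonyl group? C3 is double-bonded to O4 and carries one hydrogen and a methylene group, and that methylene links C3 to a benzene ring with a chlorine at the para position.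

Which bonds change? The H6-N6 bond breaks and the H6-O4 bond forms, so H6 passes from N6 to O4. The B5-H5 bond breaks and the H5-C3 bond forms, so H5 passes from B5 to C3. The C3-O4 bond drops to a single bond. What do you have on the right? B5 and N6 carry two hydrogens each and no formal charge, C3 carries two hydrogens, and O4 is the oxygen of a hydroxyl group.

Barriers are told in electronic energy, at B3LYP-D3(BJ)/def2-SVP; the structures are the gas-phase ones throughout, and a solvent model is laid on them in single-point calculations; each barrier stands above the separated molecules. This step has a barrier of 5.9 kcal/mol in a conductor-like polarizable continuum model of acetonitrile and one of 7.1 kcal/mol in the SMD (solvation model based on density) continuum model of acetonitrile, and the shift is +1.2 kcal/mol. In the class as counted, 292 steps, the barrier shifts by a median of +1.4 kcal/mol, in eight of ten steps by +1.1 kcal/mol to +1.6 kcal/mol; this step, itself counted, lies within that span. As for a further step of this class, add 1.4 kcal/mol to its barrier in the conductor-like model of acetonitrile to estimate the one in the SMD model of acetonitrile, the margin being 0.3 kcal/mol, the farthest that the span runs from its median; what the margin covers is the shift's spread among the counted steps, not a model's error. Worked through for this step, 5.9 kcal/mol plus 1.4 kcal/mol equals 7.3 kcal/mol, and the calculation in the SMD model of acetonitrile has 7.1 kcal/mol, and that leaves 0.2 kcal/mol, inside the margin; without the 1.4 kcal/mol of the rule the gap is 1.2 kcal/mol.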